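Two bonds have to be made in `C[Si](C)(C)[CH:6]=[N+:9]=[N-:4].FC(F)(F)[C:2]#[CH:7]>>C[Si](C)(C)[C@@H:6]1[N:9]=[N:4][C:2](C(F)(F)F)=[CH:7]1`: C6-C7 and N4-C2 form, and no atom pair comes apart, while C6-N9 drops to a single bond and C7-C2 drops from a triple to a double bond. One partner is trimethylsilyldiazomethane. Its carbon C6 carries a hydrogen and the trimethylsilyl group and is drawn double-bonded to N9, which bears the formal positive charge; N9 is in turn drawn double-bonded to the end atom N4, which bears the formal negative charge. The other partner is trifluoropropyne, whose triple bond joins C2, carrying the trifluoromethyl group, to the terminal carbon C7, carrying a hydrogen. The product is a neutral five-membered ring made up of C6, N9, N4, C2 and C7, with no formal charges left. C6 is now a saturated stereocentre with four single bonds, one of them to C7. N4 now bears C2 in place of its formal negative charge. C2 and C7 are joined by the ring's carbon-carbon double bond.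

48 reactions that we have computed ourselves make up a card (a summary in numbers, counted over reactions of one class) of this reaction's class: each is, as drawn, a 1,3-dipolar cycloaddition of a diazo compound to an alkyne; all of them pair a diazo compound with a terminal alkyne; of each the card counts the path that bonds the substituted carbon of the alkyne to the nitrogen end of the dipole. What changes across the card's reactions: the group on the diazo carbon and the group on the triple bond; apart from that they are drawn alike. The setting: electronic energy, ωB97M-V/def2-TZVP//B3LYP-D3(BJ)/def2-SVP, the gas phase; a barrier is measured from the separated molecules. The card's median barrier is 15.1 kcal/mol, and eight of ten of its barriers lie between 11.1 kcal/mol and 18.4 kcal/mol. Estimating each member by the median of all the others gives a mean absolute error of 2.2 kcal/mol, and 44% of the members come out within two kcal/mol. Left out in its turn, this reaction is given 15.2 kcal/mol. Calculated, this reaction's barrier is 11.7 kcal/mol. Among the card's barriers this one lies inside the span that holds eight of ten. At 3.5 kcal/mol too high, the estimate's miss is larger than the card's mean error of 2.2 kcal/mol. At the saddle point, C6-C7 spans 2.15 Å to 2.25 Å over the card's middle eight tenths, is estimated at 2.21 Å and calculated at 2.22 Å; N4-C2 spans 2.30 Å to 2.54 Å over the card's middle eight tenths, is estimated at 2.39 Å and calculated at 2.33 Å.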